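All the forecaster had was the drawing: the structures, the bonds that change, the level and the medium, and no number from the calculation. That is also where a chemist at a desk starts. The step as drawn is `C[B:4](C)[O:6][C:5](c1ccc(Cl)cc1)=[CH2:3].[CH2:7]=[O:9]>>C[B:4](C)[O:9][CH2:7][CH2:3][C:5](c1ccc(Cl)cc1)=[O:6]`. The step drawn here, read from left to right, is an aldol addition of a boron enolate to an aldehyde over a ring of six in which boron passes from the enolate's oxygen to the aldehyde's. Partner A is `[CH2:3]=[C:5]([O:6][B:4](C)C)c1ccc(Cl)cc1`, which bears C3, B4, C5 and O6, and partner B is `[CH2:7]=[O:9]`, which bears C7 and O9.

Read the drawing atom by atom. In partner A, C3 is a bare methylene end doubly bonded to C5. C5 also carries the ring with the chlorine on it, and O6 links C5 to B4, a boron with two methyl groups. Partner B is just C7 doubly bonded to O9. Two bonds form, C3-C7 and B4-O9, and one breaks, O6-B4. C5-O6 rises to a double bond, while C3-C5 and O9-C7 each drop to a single bond. Following the atoms round gives C3, C5, O6, B4, O9, C7 and back to C3, a ring of six.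

The forecaster expected the groups to make this step easy. Partner B should be an open, reactive carbonyl partner with nothing on it to get in the way. The boron should be Lewis acidic enough to take hold of O9 on the way in, and C3 should cost little at the new carbon-carbon bond as a bare methylene end. The forecaster judged the chlorine too remote to change the barrier by much. The forecaster reasoned that the new carbonyl at C5 and the boron-oxygen bond to O9 would make the step strongly downhill, so the transition state should come early. It reasoned that boron coordination would come first and drive the carbon-carbon bond, so B4-O9 should already be a firm contact while C3-C7 would still be long. The forecaster concluded with one figure for the barrier and one distance each for C3-C7 and B4-O9.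

The first thing I want to know is how high the climb is. Barriers are counted from the separated molecules; unless something else is named they are given in electronic energy, in the gas phase, at ωB97M-V/def2-TZVP//B3LYP-D3(BJ)/def2-SVP. The climb comes out as a barrier in electronic energy above the complex of the two partners at ωB97M-V/def2-TZVP//B3LYP-D3(BJ)/def2-SVP in the gas phase that comes to 5.1 kcal/mol. Beside it stands a barrier in electronic energy above the separated molecules at ωB97X-D/6-311+G(d,p)//B3LYP-D3(BJ)/def2-SVP in the gas phase that comes to 2.3 kcal/mol. The last figure is a barrier in electronic energy above the separated molecules at ωB97M-V/def2-TZVP//B3LYP-D3(BJ)/def2-SVP in the gas phase that comes to 0.0 kcal/mol. The blind forecast of 7.0 kcal/mol for the barrier in electronic energy above the separated molecules at ωB97M-V/def2-TZVP//B3LYP-D3(BJ)/def2-SVP in the gas phase came out 7.0 kcal/mol too high.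

The whole step comes to a reaction energy of -35.2 kcal/mol in electronic energy between the separate, relaxed molecules of the two sides at ωB97M-V/def2-TZVP//B3LYP-D3(BJ)/def2-SVP in the gas phase. What does the top of the climb cost each partner? The bill opens with 20.6 kcal/mol of electronic energy to distort partner A into its transition-state shape at B3LYP-D3(BJ)/def2-SVP in the gas phase. The next line is 1.4 kcal/mol of electronic energy to distort partner B into its transition-state shape at B3LYP-D3(BJ)/def2-SVP in the gas phase. Set against the two stands an electronic interaction energy of -25.5 kcal/mol between the two distorted partners at the transition state at B3LYP-D3(BJ)/def2-SVP in the gas phase. On the frontier orbitals, the gap from the HOMO of partner A to the LUMO of partner B at B3LYP-D3(BJ)/def2-SVP, 5.1 eV, is smaller than the gap from the HOMO of partner B to the LUMO of partner A at B3LYP-D3(BJ)/def2-SVP, 6.0 eV.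

Now to the bonds themselves, beginning with the one between the two carbons. It has to reach a C3-C7 distance of 1.52 Å at the product end of the path. The optimised structure has a C3-C7 distance of 2.74 Å at the transition state. The forecast of 2.25 Å for C3-C7 came out 0.49 Å too short.

The boron-oxygen bond that forms has to reach a B4-O9 distance of 1.37 Å at the product end of the path. In the computed structure there is a B4-O9 distance of 1.72 Å at the transition state. The forecast of 1.68 Å for B4-O9 came out 0.04 Å too short, which counts as a hit.

The bond that has to go starts from an O6-B4 distance of 1.38 Å at the reactant end of the path. The computed structure then has an O6-B4 distance of 1.46 Å at the transition state.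

Distances are one measure, and bond orders are another. Bond orders are Wiberg bond orders in the IAO basis and charges are IAO charges, at B3LYP-D3(BJ)/def2-SVP. Charge moves between the partners: partner B has given up 0.20 e of charge at the transition state, and partner A has taken up 0.20 e of charge at the transition state. The structure carries C3-C7 with a bond order of 0.11 at the transition state, B4-O9 with a bond order of 0.52 and O6-B4 with a bond order of 0.88. Around them one finds C5-O6 with a bond order of 1.14, C3-C5 with a bond order of 1.65 and O9-C7 with a bond order of 1.73.

How far has each drawn bond come? Of the two that form, C3-C7 stands at 11% of its change in bond order, and B4-O9 stands at 41% of its change in bond order. For the one that breaks, O6-B4 stands at 23% of its change in bond order. At the transition state, C3-C7 is less advanced than B4-O9. The step shows a synchronicity of 0.68 at the transition state. On average the three forming and breaking bonds stand at 25% of their change in bond order at the transition state. As to where the saddle point lies along the path, the blind forecast that the transition state would be early holds: the saddle point is early.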